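How high is the climb out of this ring? I start from the drawing: `Fc1cccc([C@@H:7]2[CH:2]=[CH:3][S:1]2)c1>>Fc1cccc(/[CH:7]=[CH:2]/[CH:3]=[S:1])c1`. The left side holds a four-membered ring. Its atoms are S1, C3, C2 and C7. C2 and C3 share the ring's double bond. C7 carries one hydrogen and the fluorophenyl group. On the right side the ring is gone, and I read an open chain ending in sulfur. S1-C7 breaks. S1-C3 rises to a double bond. C2-C7 rises to a double bond. C3-C2 drops to a single bond. The step drawn here, read from left to right, is a four-electron ring opening of a 2H-thiete.

I have four questions to settle. How long is S1-C7 at the saddle point? Where does that point lie between the two ends? What do the neighbouring bonds look like there? Does charge move along the breaking bond?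

For the bookkeeping, the bond orders are of Wiberg's kind, in the IAO basis and the charges are IAO charges, at B3LYP-D3(BJ)/def2-SVP. I begin with the breaking bond. The ring has S1-C7 measuring 1.91 Å at the reactant end of the path, and the saddle point has S1-C7 measuring 2.48 Å at the transition state. In the calculation, S1-C7 has made 50% of its change in bond order. This is a central transition state. The path runs in one stage.

Now the neighbouring bonds. The optimised saddle point carries an S1-C3 bond order of 1.34 at the transition state, a C2-C7 bond order of 1.22 and a C3-C2 bond order of 1.62.

Next, the charge. At sulfur I find S1 with a charge of 0.10 e at the reactant end of the path, and then S1 with a charge of -0.08 e at the transition state. At the carbon end I find C7 with a charge of -0.14 e at the reactant end of the path, and then C7 with a charge of -0.04 e at the transition state.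

I can now return to my opening question. Unless something else is named, an energy here is an enthalpy at ωB97M-V/def2-TZVP on geometries from B3LYP-D3(BJ)/def2-SVP in the gas phase and a barrier is counted from the reactant at its lowest located minimum. The calculation gives a barrier of 21.7 kcal/mol at ωB97M-V/def2-TZVP//B3LYP-D3(BJ)/def2-SVP in the gas phase, in enthalpy, above the reactant at its lowest located minimum. The open chain closes the account with a reaction energy of -6.2 kcal/mol at ωB97M-V/def2-TZVP//B3LYP-D3(BJ)/def2-SVP in the gas phase, in enthalpy, between the reactant and the product, each at its lowest located minimum.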